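An isobutyl group is the one branch on the tetraene chain of the reaction `CC(C)C[C:3](/[CH:8]=[CH:2]\[CH:7]=[CH2:6])=[CH:4]/[CH:1]=[CH2:11]>>CC(C)C[C:3]1=[CH:8]/[CH:2]=[CH:7]\[CH2:6][CH2:11]/[CH:1]=[CH:4]\1`. It stands on C3, an inner carbon of the chain, and no substituent sits on either reacting atom. C6 and C11 are both methylene ends, and their neighbours, C7 and C1, each carry a single hydrogen. Read along the chain, the carbons run C11, C1, C4, C3, C8, C2, C7, C6. C6-C11 forms. C6-C7, C2-C8, C3-C4 and C1-C11 drop to single bonds, while C7-C2, C8-C3 and C4-C1 rise to double bonds. The product is an eight-membered ring with three double bonds in it.

The step drawn here, read from left to right, is an 8 pi electrocyclic ring closure of an octatetraene. The barrier is counted from the lowest conformer of the tetraene; the reactant end of the computed path is a coiled form of the chain that lies above that conformer, so a height counted from that end is smaller and is not the barrier of the reaction.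

How high is the barrier of this ring closure? And what number does that one saddle point take when the kind of energy, the level and the medium are varied? In what follows, energies are given in electronic energy at ωB97M-V/def2-TZVP//B3LYP-D3(BJ)/def2-SVP in the gas phase and a barrier is counted from the reactant at its lowest located minimum, unless something else is named. The calculation finds a 17.2 kcal/mol barrier at ωB97M-V/def2-TZVP//B3LYP-D3(BJ)/def2-SVP in the gas phase, in electronic energy, above the reactant at its lowest located minimum. Zero-point energy enters next, and the saddle point then stands at an 18.0 kcal/mol barrier at ωB97M-V/def2-TZVP//B3LYP-D3(BJ)/def2-SVP in the gas phase, in electronic energy with zero-point energy, above the reactant at its lowest located minimum. Enthalpy brings a 17.0 kcal/mol barrier at ωB97M-V/def2-TZVP//B3LYP-D3(BJ)/def2-SVP in the gas phase, in enthalpy, above the reactant at its lowest located minimum. The step to free energy brings a 19.8 kcal/mol barrier at ωB97M-V/def2-TZVP//B3LYP-D3(BJ)/def2-SVP in the gas phase, in free energy (harmonic, 1 atm), above the reactant at its lowest located minimum.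

The treatment of low modes after Grimme places the entropy of each vibration between that of a harmonic oscillator and that of a free rotor, the closer to the rotor the softer the vibration, while zero-point energy and enthalpy stay harmonic. This treatment yields a 19.3 kcal/mol barrier at ωB97M-V/def2-TZVP//B3LYP-D3(BJ)/def2-SVP in the gas phase, in free energy (low modes after Grimme, 1 atm), above the reactant at its lowest located minimum. The standard state comes next, and the harmonic treatment there yields a 19.8 kcal/mol barrier at ωB97M-V/def2-TZVP//B3LYP-D3(BJ)/def2-SVP in the gas phase, in free energy (harmonic, 1 M), above the reactant at its lowest located minimum. The low-mode treatment at that standard state yields a 19.3 kcal/mol barrier at ωB97M-V/def2-TZVP//B3LYP-D3(BJ)/def2-SVP in the gas phase, in free energy (low modes after Grimme, 1 M), above the reactant at its lowest located minimum.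

What do other levels give on the same geometries? The barrier in electronic energy above the reactant at its lowest located minimum in the gas phase, always with the saddle point and the minima on both sides as optimised at B3LYP-D3(BJ)/def2-SVP, comes to 11.5 kcal/mol at B3LYP-D3(BJ)/def2-SVP, 16.2 kcal/mol at M06-2X/def2-TZVP, 10.8 kcal/mol at PBE0-D3(BJ)/def2-SVP and 17.2 kcal/mol at ωB97M-V/def2-TZVP. How far from the level of the geometries do these values lie? With B3LYP-D3(BJ)/def2-SVP as the reference, M06-2X/def2-TZVP//B3LYP-D3(BJ)/def2-SVP gives a barrier, counted from the reactant at its lowest located minimum, that is 4.7 kcal/mol higher, in electronic energy in the gas phase. In the second comparison, with B3LYP-D3(BJ)/def2-SVP as the reference, PBE0-D3(BJ)/def2-SVP//B3LYP-D3(BJ)/def2-SVP moves the barrier, counted from the reactant at its lowest located minimum, by no more than 0.7 kcal/mol, in electronic energy in the gas phase: the two values count as about the same.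

Does a continuum medium move the saddle point's height? Acetonitrile comes first: at B3LYP-D3(BJ)/def2-SVP, in electronic energy, a conductor-like polarizable continuum model of acetonitrile in place of the gas phase moves the barrier, counted from the reactant at its lowest located minimum, by 0.4 kcal/mol: the two values count as about the same, and at B3LYP-D3(BJ)/def2-SVP, in electronic energy, the SMD (solvation model based on density) continuum model of acetonitrile in place of the gas phase moves the barrier, counted from the reactant at its lowest located minimum, by 0.3 kcal/mol: the two values count as about the same. Toluene forms the second pair: at B3LYP-D3(BJ)/def2-SVP, in electronic energy, a conductor-like polarizable continuum model of toluene in place of the gas phase moves the barrier, counted from the reactant at its lowest located minimum, by 0.2 kcal/mol: the two values count as about the same, and at B3LYP-D3(BJ)/def2-SVP, in electronic energy, the SMD (solvation model based on density) continuum model of toluene in place of the gas phase moves the barrier, counted from the reactant at its lowest located minimum, by 0.4 kcal/mol: the two values count as about the same.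

Where does the step lead? The closure has a -20.9 kcal/mol reaction energy at B3LYP-D3(BJ)/def2-SVP in the gas phase, in electronic energy, between the minima at the two ends of the path. The step has a -22.8 kcal/mol reaction energy at ωB97M-V/def2-TZVP//B3LYP-D3(BJ)/def2-SVP in the gas phase, in electronic energy, between the minima at the two ends of the path.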